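Student: In this hydroxyl shift, where does the oxygen stand along the way, and how high is the barrier?

Tutor: Let us begin at the reactant end, with every bond still as drawn. The starting molecule is `C/[C:3](N)=[C:2](/C)[CH:7](O)[OH:4]`. Read the labels slowly. C7 carries a hydrogen and two hydroxyl groups, and O4 is the oxygen of one of them. C7 is joined by a single bond to C2, which bears a methyl group. C2 is joined by a double bond to C3, and C3 bears a methyl group and an amino group. O4 has no bond to C3 in this structure.

Now the product, `C[C:3](N)([OH:4])/[C:2](C)=[CH:7]/O`. Here O4, still with its hydrogen, is attached to C3, which keeps its methyl and amino groups. C7 keeps one hydroxyl group and its hydrogen. Going through the list bond by bond: C3-O4 forms. C7-O4 breaks. C2-C3 drops to a single bond. C7-C2 rises to a double bond. The hydroxyl group moves from one end of the three-carbon chain to the other, and the double bond moves the opposite way. At the transition state the reacting atoms C7, C2, C3 and O4 form a ring of four atoms.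

That leaves several things open. Where on the path does the transition state lie? Do the two carbon-oxygen bonds change together or one after the other? How high is the barrier?

Two conventions, so that what comes can be read properly. On bonding, the bond orders are of Wiberg's kind, in the IAO basis. On energies, energies are given in electronic energy at B3LYP-D3(BJ)/def2-SVP in the gas phase, unless something else is named, and a barrier is counted from the minimum at the reactant end of the path.

Look at O4 near the start of the stretch and ask how it stands to each of the two carbons: at 1% of the stretch of the path in which the bonds change the electronic energy at B3LYP-D3(BJ)/def2-SVP in the gas phase is 18.7 kcal/mol above the minimum at the reactant end of the path, with C3-O4 at 2.50 Å (bond order 0.03), C7-O4 at 1.53 Å (0.86).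

Next, keep your eye on the same two distances near the top of the path, and set the two bond orders of O4 side by side. In the calculation, at 49% of that stretch the energy is 53.0 kcal/mol, with C3-O4 at 2.21 Å (bond order 0.27), C7-O4 at 2.19 Å (0.27).

Student: Is that point the transition state itself?

Tutor: As for its place, the transition state comes at 48% of the stretch of the path in which the bonds change. The verdict on its character is this: judged by how far the bond changes have come, the transition state is central.

Student: And the height?

Tutor: The path itself has a 53.1 kcal/mol barrier in electronic energy above the minimum at the reactant end of the path at B3LYP-D3(BJ)/def2-SVP in the gas phase. A second energy on the same geometries yields a 52.7 kcal/mol barrier in electronic energy above the minimum at the reactant end of the path at ωB97M-V/def2-TZVP//B3LYP-D3(BJ)/def2-SVP in the gas phase.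

Student: Then the remaining question is the sequence of the two bonds to O4.

Tutor: Yes, and the midpoints of their changes speak to it. For the old bond, C7-O4 reaches half of its change at 35% of the stretch of the path in which the bonds change. For the new bond, C3-O4 reaches half of its change at 65% of that stretch. The computed sequence is stated plainly: along the path C3-O4 lags behind C7-O4.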